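`[CH2:9]1[N:4]([C:8](=O)[O:6]C(C)(C)C)[CH2:2][CH2:1][CH:5]([C@H:7]2SCC(=O)N2c2ccc(N3CCN(CC3)C(OC(C)(C)C)=O)cn2)[CH2:3]1`

The groups beside the moving ring come first. N4 carries a tert-butyl carbamate, with C8 as its carbonyl carbon and O6 as the ester oxygen. C5 carries C7, a ring carbon of a five-membered thiazolidinone, and the sulfur and nitrogen of that ring both sit on C7. The thiazolidinone nitrogen leads out to a pyridine, and the pyridine bears a piperazine capped by a second tert-butyl carbamate.

`[CH2:9]1[N:4]([C:8](=O)[O:6]C(C)(C)C)[CH2:2][CH2:1][CH:5]([C@H:7]2SCC(=O)N2c2ccc(N3CCN(CC3)C(OC(C)(C)C)=O)cn2)[CH2:3]1`

The moving part runs C9-C3-C5-C1-C2-N4, and these are the six atoms of the ring. No bond forms or breaks: this is a piperidine ring leaving its chair. The chair is the one in which C7 on C5 is equatorial, and the two minima are a chair and a boat-like form. Both geometries and energies come from OrbMol v2 (a neural network potential).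

The forecaster began at N4, where it took the carbamate to hold the nitrogen nearly planar and conjugated with C8, flattening the ring at that corner and sparing part of the torsional strain a saturated six-membered carbocycle pays on leaving the chair. It therefore placed the barrier somewhat below that of the parent carbocycle and the twist-boat penalty slightly below the parent's as well. It judged that the carbamate plane had to stay roughly aligned with the ring bonds N4-C2 and N4-C9 to keep its resonance, and that contacts between the carbamate oxygens and the neighbouring ring hydrogens changed little, with some eclipsing around C3-C5 and C1-C5 in the transition region. At C5 it saw the ring able to twist and keep C7 pseudo-equatorial, with no severe axial penalty. Even so, it reasoned, the branched C7, with its sulfur and aryl-bearing nitrogen, pressed against the hydrogens on C1 and C3, and gauche contacts around C5-C7 added a small cost in the half-chair-like transition state. The remote tert-butyl ester, pyridine and piperazine it treated as spectators, apart from small dispersion changes. It closed by committing to a clear barrier and an uphill twist-boat product, a shallow minimum sitting under the transition state.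

The calculation gives the path as follows. The scale is gas-phase electronic energy, from the starting form, except where stated. From the chair the ring crosses a barrier of 7.2 kcal/mol in electronic energy. One starting conformer underlies the barrier. Counted from the start, the final form is 4.0 kcal/mol higher in electronic energy. That gap leaves a return barrier of 3.2 kcal/mol in electronic energy. The same crossing carries 7.6 kcal/mol as the free energy of activation at 298 K (low modes treated after Grimme), and in free energy at 298 K the end lies at 4.2 kcal/mol against the start. The other chair lies beyond this step and was left out.

The geometry along the path comes next. The total pucker of the ring is 0.56 Å in the chair, 0.59 Å in the transition structure and 0.75 Å in the boat-like form. The sum of the three bond angles at N4 reads 359° in the transition structure, against about 360° in the chair and about 360° in the boat-like form, and the tilt about C8-N4, counted from flat, measures about 10° at the saddle point. The potential stands in for ωB97M-V in def2-TZVPD.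

The verdicts come last, one for each forecast figure. The forecast of 9.5 kcal/mol for the barrier in electronic energy proved 2.3 kcal/mol too high. On end minus start in electronic energy the forecaster gave 4.5 kcal/mol, which is 0.5 kcal/mol too high.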